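How high is the barrier of this step, and how close does a forecast made from the structures alone come to it?

Let us begin with what the forecaster could see and what it could not. The forecaster saw the structures, the bonds that change, the level and the medium; it saw no number of the calculation. The step as drawn is `C[C:4]1=[N:6][C:8](C)(C)[C:2](C)=[N:3]1>>C[C:4]([N:6]=[C:8](C)C)=[N+:3]=[C-:2]C`.

Read the left side of the arrow. The ring has five atoms: C4, N6, C8, C2 and N3. C4 and C2 each carry one methyl group and C8 carries two. The ring holds two carbon-nitrogen double bonds, one from C4 to N6 and the other from C2 to N3, and C8 is its saturated carbon. On the right side the ring is gone. C8-C2 breaks, C8-N6 rises to a double bond, C4-N6 drops to a single bond, and C4-N3 rises to a double bond. The open chain carries a formal positive charge on N3 and a formal negative charge on C2.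

From these structures the forecaster reasoned that the step would be the reverse of a dipole closing onto a carbon-nitrogen double bond. The forecaster thought that such a closure would be strongly favourable, with two charges extinguished and a new sigma bond gained. It judged that the open dipole would be a high-energy species next to the closed ring. The forecaster expected the opening to pay that whole penalty plus an additional intrinsic barrier for rearranging the pi system. The forecaster concluded that the step should be uphill by a substantial margin, and that the saddle point should resemble the open chain. The forecaster expected C8-C2 to be stretched well beyond a normal single bond at that point, with the ring pi system partly reorganised. It guessed one figure for that distance and one for the barrier.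

Now to the calculation, and to its convention for energies. Energies are given in electronic energy at ωB97M-V/def2-TZVP//B3LYP-D3(BJ)/def2-SVP in the gas phase, unless something else is named, and a barrier is counted from the minimum at the reactant end of the path. Take the whole step to begin with: the calculation arrives at a reaction energy of 60.3 kcal/mol in electronic energy between the minima at the two ends of the path at ωB97M-V/def2-TZVP//B3LYP-D3(BJ)/def2-SVP in the gas phase. The next question is how high the climb goes. The barrier in electronic energy above the minimum at the reactant end of the path in the gas phase, always with the saddle point and the minima on both sides as optimised at B3LYP-D3(BJ)/def2-SVP, comes to 59.2 kcal/mol at B3LYP-D3(BJ)/def2-SVP, 67.1 kcal/mol at M06-2X/def2-TZVP and 68.8 kcal/mol at ωB97M-V/def2-TZVP. The blind forecast of 39.0 kcal/mol for the barrier in electronic energy above the minimum at the reactant end of the path at ωB97M-V/def2-TZVP//B3LYP-D3(BJ)/def2-SVP in the gas phase was 29.8 kcal/mol too low.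

Next comes the saddle point itself. Its frequencies include a single imaginary frequency of 245i cm-1. The optimised path runs from a C8-C2 distance of 1.53 Å at the reactant end of the path to a C8-C2 distance of 2.70 Å at the transition state. The forecast of 2.22 Å for C8-C2 was 0.48 Å too short.

How far have the bonds and atoms moved by that point? The bond orders are of Wiberg's kind, in the IAO basis and the charges are IAO charges, at B3LYP-D3(BJ)/def2-SVP. Start at the two ends of the breaking bond. For C2 we have a charge of 0.18 e on C2 at the reactant end of the path beside a charge of -0.04 e on C2 at the transition state. Its partner shows a charge of 0.11 e on C8 at the reactant end of the path beside a charge of 0.16 e on C8 at the transition state. The three bonds that change order come as C8-N6 with a bond order of 1.56, C4-N6 with a bond order of 1.39 and C4-N3 with a bond order of 1.33. The bond that breaks comes as C8-C2 with a bond order of 0.22, and C8-C2 stands at 82% of its change in bond order. Along the path the bonds change in one stage. The blind forecast that the transition state would be late holds: this is a late transition state.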